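The question is how high the barrier of `CC[N+:4](=[CH2:1])[O-:8].CC[C:3](C)=[CH2:9]>>CC[N:4]1[CH2:1][CH2:9][C@@:3](C)(CC)[O:8]1` stands and what that figure depends on.

In the first partner, N4 carries the formal positive charge, an ethyl group, the formally negative O8 and a double bond to C1, which is a bare methylene end. In the second partner, C9 is also a bare methylene end, and its double-bond partner C3 carries a methyl group and an ethyl group. The drawn product links C1 to C9 and O8 to C3. C1-C9 forms and O8-C3 forms, while C1-N4 drops to a single bond and C9-C3 drops to a single bond. The product holds a five-membered ring of N4, C1, C9, C3 and O8.

The step drawn here, read from left to right, is a 1,3-dipolar cycloaddition of a nitrone to an alkene.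

The path runs through the exo transition state.

The forecaster judged the open carbon end to make the dipole fairly reactive. It reasoned that an alkene with no activating group should still face a barrier above that of an electron-poor alkene. It also thought the two groups on C3 would add a small cost at the oxygen end. The step should be strongly exothermic. The forecaster reasoned that trading two pi bonds for two sigma bonds would release that energy. It also thought the new tetrasubstituted carbon would add to the release.

The word barrier needs a setting before it names a figure. To fix terms: the setting, unless another is named: electronic energy, ωB97M-V/def2-TZVP//B3LYP-D3(BJ)/def2-SVP, the gas phase, with a barrier measured from the separated molecules.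

For this saddle point the calculation gives a 13.6 kcal/mol barrier at ωB97M-V/def2-TZVP//B3LYP-D3(BJ)/def2-SVP in the gas phase, in electronic energy, above the separated molecules. The blind forecast of 15.5 kcal/mol for the barrier in electronic energy above the separated molecules at ωB97M-V/def2-TZVP//B3LYP-D3(BJ)/def2-SVP in the gas phase proved 1.9 kcal/mol too high, which counts as a hit.

The next thing to vary is the level of theory. In the calculation, keeping the structures of the saddle point and of the minima on both sides as B3LYP-D3(BJ)/def2-SVP gave them, the barrier in electronic energy above the separated molecules in the gas phase is 8.2 kcal/mol at B3LYP-D3(BJ)/def2-SVP, 13.0 kcal/mol at B3LYP-D3(BJ)/def2-TZVP, 14.6 kcal/mol at M06-2X/def2-TZVP, 13.1 kcal/mol at ωB97X-D/6-311+G(d,p) and 13.6 kcal/mol at ωB97M-V/def2-TZVP. Each shift below is taken against the level that produced the geometries. Set against B3LYP-D3(BJ)/def2-SVP, B3LYP-D3(BJ)/def2-TZVP//B3LYP-D3(BJ)/def2-SVP raises the barrier, counted from the separated molecules, by 4.8 kcal/mol; both barriers are in electronic energy in the gas phase. Next, set against B3LYP-D3(BJ)/def2-SVP, M06-2X/def2-TZVP//B3LYP-D3(BJ)/def2-SVP raises the barrier, counted from the separated molecules, by 6.4 kcal/mol; both barriers are in electronic energy in the gas phase. Likewise, set against B3LYP-D3(BJ)/def2-SVP, ωB97X-D/6-311+G(d,p)//B3LYP-D3(BJ)/def2-SVP raises the barrier, counted from the separated molecules, by 4.9 kcal/mol; both barriers are in electronic energy in the gas phase.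

The last thing varied is the medium, through four continuum treatments in two solvents. For the first solvent, the barrier, counted from the separated molecules, rises by 2.7 kcal/mol on the way from the gas phase into a conductor-like polarizable continuum model of acetonitrile, at B3LYP-D3(BJ)/def2-SVP, in electronic energy. A second treatment of that solvent follows: the barrier, counted from the separated molecules, rises by 2.3 kcal/mol on the way from the gas phase into the SMD (solvation model based on density) continuum model of acetonitrile, at B3LYP-D3(BJ)/def2-SVP, in electronic energy. For the other solvent, the barrier, counted from the separated molecules, rises by 1.4 kcal/mol on the way from the gas phase into a conductor-like polarizable continuum model of toluene, at B3LYP-D3(BJ)/def2-SVP, in electronic energy. Its second treatment completes the set: the barrier, counted from the separated molecules, rises by 1.6 kcal/mol on the way from the gas phase into the SMD (solvation model based on density) continuum model of toluene, at B3LYP-D3(BJ)/def2-SVP, in electronic energy.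

What remains is where the step leads. The path ends with a reaction energy of -24.8 kcal/mol at B3LYP-D3(BJ)/def2-SVP in the gas phase, in electronic energy, between the minima at the two ends of the path. The same path carries a reaction energy of -30.3 kcal/mol at ωB97M-V/def2-TZVP//B3LYP-D3(BJ)/def2-SVP in the gas phase, in electronic energy, between the minima at the two ends of the path. The calculation finds a reaction energy of -35.8 kcal/mol at ωB97M-V/def2-TZVP//B3LYP-D3(BJ)/def2-SVP in the gas phase, in electronic energy, between the separate, relaxed molecules of the two sides. The blind forecast of -33.0 kcal/mol for the reaction energy in electronic energy between the separate, relaxed molecules of the two sides at ωB97M-V/def2-TZVP//B3LYP-D3(BJ)/def2-SVP in the gas phase proved 2.8 kcal/mol too high.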